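Start with what sits on the reacting atoms. In `CC[C:7](C)=[N+:4]=[N-:1]` the carbon C7 carries a methyl group and an ethyl group and is double-bonded to N4, which bears the formal positive charge; the terminal nitrogen N1 bears the negative one. The partner `[CH:8]#[CH:3]` is as plain as an alkyne gets: C8 and C3 each hold one hydrogen and nothing else. The product `CC[C@@:7]1(C)[N:4]=[N:1][CH:3]=[CH:8]1` is a five-membered ring as drawn, in which C7 has four different neighbours and is a stereocentre.

Reading reactants against product, two bonds form: C7-C8 forms at the carbon end of the diazo compound, and N1-C3 forms at its nitrogen end. C7-N4 drops to a single bond, and C8-C3 drops to a double bond. At the saddle point the reacting atoms C7, N4, N1, C3 and C8 form a ring of five atoms.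

For a chemist who wants to use a computed barrier, the open questions are these. How high is the climb to that saddle point? How does the number depend on the level named beside it? The saddle point and the minima on both sides were optimised at B3LYP-D3(BJ)/def2-SVP, and every other level is a single point on those geometries.

A word on conventions comes before any energy: what follows is electronic energy at B3LYP-D3(BJ)/def2-SVP in the gas phase wherever nothing else is named, with each barrier counted from the separated molecules. At the geometry's own level the cycloaddition has a barrier of 8.7 kcal/mol in electronic energy above the separated molecules at B3LYP-D3(BJ)/def2-SVP in the gas phase. The ring closure comes with a reaction energy in electronic energy between the separate, relaxed molecules of the two sides at B3LYP-D3(BJ)/def2-SVP in the gas phase that comes to -56.9 kcal/mol.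

Now the other functional with the first of its two basis sets. Here the calculation finds a barrier of 11.3 kcal/mol in electronic energy above the separated molecules at M06-2X/6-311+G(d,p)//B3LYP-D3(BJ)/def2-SVP in the gas phase. Set against the starting level, in electronic energy in the gas phase, the change from B3LYP-D3(BJ)/def2-SVP to M06-2X/6-311+G(d,p)//B3LYP-D3(BJ)/def2-SVP raises the barrier, counted from the separated molecules, by 2.6 kcal/mol. For the product side, the same single points yield a reaction energy in electronic energy between the separate, relaxed molecules of the two sides at M06-2X/6-311+G(d,p)//B3LYP-D3(BJ)/def2-SVP in the gas phase that comes to -57.8 kcal/mol.

Then the second basis set. The computed result is a barrier of 13.0 kcal/mol in electronic energy above the separated molecules at M06-2X/def2-TZVP//B3LYP-D3(BJ)/def2-SVP in the gas phase. The energy of reaction appears as a reaction energy in electronic energy between the separate, relaxed molecules of the two sides at M06-2X/def2-TZVP//B3LYP-D3(BJ)/def2-SVP in the gas phase that comes to -55.5 kcal/mol. As for the barrier against the geometry's own level, in electronic energy in the gas phase, the change from B3LYP-D3(BJ)/def2-SVP to M06-2X/def2-TZVP//B3LYP-D3(BJ)/def2-SVP raises the barrier, counted from the separated molecules, by 4.3 kcal/mol.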